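`[CH:5]#[N+:7][CH2-:1].C1CC1[CH:8]=[CH2:9]>>C1CC1[C@@H:8]1[CH:5]=[N:7][CH2:1][CH2:9]1`

`[CH:5]#[N+:7][CH2-:1].N#CC[CH:8]=[CH2:9]>>N#CC[C@H:8]1[CH:5]=[N:7][CH2:1][CH2:9]1`

Each of the two reactions drawn here, read from left to right, is a 1,3-dipolar cycloaddition of a nitrile ylide to an alkene.

The single change between the two structures is the group on C8: a cyclopropyl ring in the cyclopropyl member; in the cyanomethyl member, a cyanomethyl group, which is a methylene bearing a cyano group. C8 is an alkene carbon that gains a bond, and the changed group stands directly on it. The ylide is identical in the two members: C5 is its terminal carbon, triply bonded to N7, which carries a formal positive charge, and C1 is a methylene with a formal negative charge. The other alkene carbon, C9, is a terminal methylene. Two bonds form, C5-C8 and C1-C9, and none breaks as drawn. C8-C9 drops to a single bond, and C5-N7 drops from a triple to a double bond. Each product is a five-membered cyclic imine, its ring made of one nitrogen and four carbons, with the cyclopropyl or cyanomethyl group on the ring carbon next to the imine carbon.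

The two barriers have the same kind of zero: the separated molecules; all barriers here are electronic energies in the gas phase; which barrier is the lower is said only for gaps over 1.0 kcal/mol; the geometries come from B3LYP-D3(BJ)/def2-SVP for both levels.

For the cyclopropyl member the barrier at M06-2X/def2-TZVP is 8.9 kcal/mol, for the cyanomethyl member it is 4.9 kcal/mol: the cyanomethyl member has the lower barrier, by 4.0 kcal/mol.

The cyclopropyl member's barrier stands at 8.5 kcal/mol and the cyanomethyl member's at 5.0 kcal/mol at ωB97M-V/def2-TZVP; the gap is 3.5 kcal/mol, and the lower barrier is the cyanomethyl member's.

Between M06-2X/def2-TZVP and ωB97M-V/def2-TZVP the two barriers move by -0.4 kcal/mol (the cyclopropyl member) and +0.1 kcal/mol (the cyanomethyl member); the cyanomethyl member's barrier less the cyclopropyl member's makes a gap of -4.0 kcal/mol before the change and of -3.5 kcal/mol after, a move of 0.5 kcal/mol.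

With 177 pairs of 187 reactions of this class counted, the median size of a barrier's move is 0.2 kcal/mol, that of a gap's move 0.2 kcal/mol; 0.4 kcal/mol or less is the move of eight gaps in ten; of the 133 pairs with a called gap at M06-2X/def2-TZVP the order is the same at ωB97M-V/def2-TZVP for 129, the other way round for none and too close to call for 4; this pair is among those counted.

With a further pair of the class in view, carry the gap over from M06-2X/def2-TZVP to ωB97M-V/def2-TZVP unchanged and allow 0.4 kcal/mol, which covers eight cases of ten; the barriers themselves move no further in this class: 0.2 kcal/mol in the median against 0.2 kcal/mol; the 0.4 kcal/mol comes from the spread of the gaps' moves and says nothing of the error of either level.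

With 0.5 kcal/mol, the move of this pair's gap lies beyond the allowance of 0.4 kcal/mol; the order of the two holds, with the cyanomethyl member the lower at M06-2X/def2-TZVP as at ωB97M-V/def2-TZVP.

How often such an estimate holds was counted on some computed cases of the class; for further cases it may hold less often.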